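`O=[C:7]=[C:2](F)F.CC[C:5]#[CH:8]`

Two fluorine atoms sit on C2 in `O=[C:7]=[C:2](F)F`, and C2 is doubly bonded to C7, the carbon that carries the oxygen. In `CC[C:5]#[CH:8]` the triple bond joins C5, which bears an ethyl group, to C8, which bears a hydrogen atom. The step as drawn is `O=[C:7]=[C:2](F)F.CC[C:5]#[CH:8]>>CC[C:5]1=[CH:8][C:2](F)(F)[C:7]1=O`. The step drawn here, read from left to right, is a [2+2] cycloaddition of a ketene with an alkyne to a cyclobutenone.

Reading across the arrow, two bonds form: C2-C8 joins the carbon with the fluorine atoms to the hydrogen-bearing alkyne carbon, and C7-C5 joins the carbonyl carbon to the ethyl-bearing alkyne carbon. C2-C7 drops to a single bond. C5-C8, drawn triple on the left, is drawn double on the right. The product carries a four-membered ring of carbon atoms, with the two fluorine atoms on one ring carbon and the oxygen on its neighbour. In that ring the ethyl-bearing carbon stands next to the carbonyl carbon, and the hydrogen-bearing carbon next to the carbon with the fluorine atoms.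

What the drawing leaves open is the course of the path: how the two new bonds share it, and how high it climbs. Two conventions apply to all that comes. The setting, unless another is named: electronic energy, B3LYP-D3(BJ)/def2-SVP, the gas phase, with a barrier measured from the complex of the two partners. Alongside it, by bond order is meant the Wiberg bond order in the IAO basis, by charge the IAO charge.

Where along the path does the transition state lie? The transition state is reached at 19% of the stretch of the path in which the bonds change. As for the bonds themselves, the two forming bonds have made 24% of their change in bond order at the transition state, on average: by that measure (under 40% early, over 60% late) it is early; where it lies on the way, in per cent of the stretch, is another measure.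

How high does that transition state stand? The calculation arrives at an 8.2 kcal/mol barrier in electronic energy above the complex of the two partners at B3LYP-D3(BJ)/def2-SVP in the gas phase. Beside it stands a 10.6 kcal/mol barrier in electronic energy above the complex of the two partners at ωB97M-V/def2-TZVP//B3LYP-D3(BJ)/def2-SVP in the gas phase. The path runs in one stage.

The atom pairs to watch are C7 with C5 and C2 with C8, the partners in the new bonds. For these pairs, 26% of the way along the stretch of the path in which the bonds change, the electronic energy at B3LYP-D3(BJ)/def2-SVP in the gas phase lies 7.3 kcal/mol above the complex of the two partners; C2-C8 measures 2.66 Å (bond order 0.19), C7-C5 measures 1.70 Å (0.59).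

Do the two new bonds change together, or one after the other? Along the path C2-C8 lags behind C7-C5. In terms of position on the path, C7-C5 has made half of its change by 23% of the stretch of the path in which the bonds change, and C2-C8 has made half of its change by 64% of that stretch.

Attention now returns to C2 and C8, with C7 and C5 beside them. For these atoms, 98% of the way along the stretch of the path in which the bonds change, the electronic energy at B3LYP-D3(BJ)/def2-SVP in the gas phase lies 33.7 kcal/mol below the complex of the two partners; C2-C8 measures 1.64 Å (bond order 0.90), C7-C5 measures 1.49 Å (0.97). The point at 98% of that stretch is not the path's end: its energy stands 34.9 kcal/mol above the minimum at the product end of the path. For the whole step the calculation gives a reaction energy that comes to -68.6 kcal/mol in electronic energy between the minima at the two ends of the path at B3LYP-D3(BJ)/def2-SVP in the gas phase.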